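What changes in this cycloaddition when the methyl group on the alkene gives way to a methylseleno group?

Begin with what the drawing shows: `CC(=O)/[CH:6]=[N+:3](\C)[CH2-:4].C[CH:7]=[CH2:9]>>CC(=O)[C@@H:6]1[N:3](C)[CH2:4][C@H:7](C)[CH2:9]1`. The dipole `CC(=O)/[CH:6]=[N+:3](\C)[CH2-:4]` has an acetyl group on C6 and a bare methylene end at C4, and N3 between them carries a methyl group. The alkene `C[CH:7]=[CH2:9]` has a methylene end at C9 and its methyl group on C7. In the second member the alkene is `C[Se][CH:7]=[CH2:9]`, with a methylseleno group on that same C7. Everything else stays as it was. Two bonds form, C4-C7 and C6-C9, so the group that varies stands on an atom that gains a bond.

Here is what a forecaster reasoned from the structures alone. The forecaster reasoned that the acetyl group would pull electron density out of the dipole and lower its empty orbital. It reasoned that the filled orbital of the alkene would pair most strongly with that empty orbital. A methyl group on C7 should be only a weak donor. The forecaster expected the selenium lone pair to be a far stronger donor and to raise the alkene's filled orbital. The forecaster argued that selenium would also make soft attractive contacts in place of repulsion. The barrier should therefore fall as C7 gets richer in electrons. The forecaster expected the methylseleno alkene to have the lower barrier by a moderate margin.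

Here the level is ωB97M-V/def2-TZVP//B3LYP-D3(BJ)/def2-SVP in the gas phase, energies are told in electronic energy and a barrier is measured from the separated molecules, save where something else is named. The blind forecast that the methylseleno member would have the lower barrier holds: the barrier in electronic energy above the separated molecules at ωB97M-V/def2-TZVP//B3LYP-D3(BJ)/def2-SVP in the gas phase for the methyl member, 5.8 kcal/mol, is higher than that for the methylseleno member, 2.9 kcal/mol. On the size of the gap, the blind forecast of 2.0 kcal/mol for the gap by which the methylseleno member would lie below the other, both barriers taken in electronic energy above the separated molecules at ωB97M-V/def2-TZVP//B3LYP-D3(BJ)/def2-SVP in the gas phase, came out 0.9 kcal/mol too small, which counts as a hit. Side by side, the barrier in electronic energy above the separated molecules at ωB97M-V/def2-TZVP//B3LYP-D3(BJ)/def2-SVP in the gas phase of the methylseleno member lies 2.9 kcal/mol below that of the methyl member.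

Now to the transition states, where the bond to ask about is C4-C7, at the atom that carries the group, and then C6-C9. One convention comes in here: the bond orders are of Wiberg's kind, in the IAO basis, at B3LYP-D3(BJ)/def2-SVP. The transition state is early in both members, and the two members are about the same in the mean share of their change in bond order that the two forming bonds have made, the share of its change in bond order that C6-C9 has made and the share of its change in bond order that C4-C7 has made, all at the transition state. For the methylseleno member taken alone, at the transition state of the methylseleno member, C4-C7 and C6-C9 are about equally far along.

How evenly do the two bonds change in each member? The synchronicity at the transition state of the methylseleno member, 0.94, is larger than that at the transition state of the methyl member, 0.85.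

Where does the step end? The reaction energy in electronic energy between the separate, relaxed molecules of the two sides at ωB97M-V/def2-TZVP//B3LYP-D3(BJ)/def2-SVP in the gas phase for the methylseleno member, -59.0 kcal/mol, is higher than that for the methyl member, -60.8 kcal/mol.

One pair of barriers remains: the barrier in electronic energy above the separated molecules at B3LYP-D3(BJ)/def2-SVP in the gas phase for the methylseleno member, 0.0 kcal/mol, is lower than that for the methyl member, 2.3 kcal/mol.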